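`CC(C)[C@@H:1](C)[CH2:2][O:7][CH:6]=[O:9]`

What number should I quote when someone asks how high the barrier of this elimination is?

Start with the drawing. C2 is a methylene carbon that carries the ester oxygen O7. O7 is joined to the formyl carbon C6, which also bears the carbonyl oxygen O9. Next to C2 sits C1, which carries H1, a methyl group and an isopropyl group. The reaction is `CC(C)[C@@H:1](C)[CH2:2][O:7][CH:6]=[O:9]>>CC(C)[C:1](C)=[CH2:2].[O:7]=[CH:6][OH:9]`. The step drawn here, read from left to right, is an ester pyrolysis (syn elimination of an acid from a carboxylic or carbonic ester). The bond H1-C1 breaks, C2-O7 breaks and H1-O9 forms. C1-C2 rises to a double bond, O7-C6 rises to a double bond and C6-O9 drops to a single bond. At the transition state the reacting atoms form a ring of six atoms.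

The forecaster reasoned that the alkyl groups on C1 would stabilise partial positive character and make the elimination easier than for a simple ethyl ester. It reasoned that the primary carbon C2 would gain little stabilisation, so that the barrier should not drop as far as for a secondary or tertiary ester. It also thought the small formyl group would make the ester more reactive. The forecaster concluded that the barrier should lie below that of an unsubstituted ethyl ester. The forecaster reasoned that the step would trade a carbon-oxygen sigma bond and a carbon-hydrogen bond for a carbon-carbon pi bond and an oxygen-hydrogen bond. It expected the alkyl groups on the new alkene to make the step less uphill than the simplest cases, and it expected a modestly positive reaction energy.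

Now for the calculation. Energies are given in electronic energy at ωB97M-V/def2-TZVP//B3LYP-D3(BJ)/def2-SVP in the gas phase, unless something else is named, and a barrier is counted from the reactant at its lowest located minimum. For this step it arrives at a 53.3 kcal/mol barrier in electronic energy above the reactant at its lowest located minimum at ωB97M-V/def2-TZVP//B3LYP-D3(BJ)/def2-SVP in the gas phase. The blind forecast of 41.0 kcal/mol for the barrier in electronic energy above the reactant at its lowest located minimum at ωB97M-V/def2-TZVP//B3LYP-D3(BJ)/def2-SVP in the gas phase came out 12.3 kcal/mol too low.

That is one correct answer to your question, and there are others for the same saddle point. With the zero-point term included, the figure is a 48.2 kcal/mol barrier in electronic energy with zero-point energy above the reactant at its lowest located minimum at ωB97M-V/def2-TZVP//B3LYP-D3(BJ)/def2-SVP in the gas phase. Enthalpy comes next, with a 48.4 kcal/mol barrier in enthalpy above the reactant at its lowest located minimum at ωB97M-V/def2-TZVP//B3LYP-D3(BJ)/def2-SVP in the gas phase. The free energy stands at a 48.0 kcal/mol barrier in free energy (harmonic, 1 atm) above the reactant at its lowest located minimum at ωB97M-V/def2-TZVP//B3LYP-D3(BJ)/def2-SVP in the gas phase. Treating the low modes differently gives a 48.0 kcal/mol barrier in free energy (low modes after Grimme, 1 atm) above the reactant at its lowest located minimum at ωB97M-V/def2-TZVP//B3LYP-D3(BJ)/def2-SVP in the gas phase. The standard state says at which reference concentration or pressure the free energy of dissolved species is counted. Changing that reference gives a 48.0 kcal/mol barrier in free energy (harmonic, 1 M) above the reactant at its lowest located minimum at ωB97M-V/def2-TZVP//B3LYP-D3(BJ)/def2-SVP in the gas phase and a 48.0 kcal/mol barrier in free energy (low modes after Grimme, 1 M) above the reactant at its lowest located minimum at ωB97M-V/def2-TZVP//B3LYP-D3(BJ)/def2-SVP in the gas phase.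

Next comes the level of theory. Keeping the structures of the saddle point and of the minima on both sides as B3LYP-D3(BJ)/def2-SVP gave them, the barrier in electronic energy above the reactant at its lowest located minimum in the gas phase is 49.1 kcal/mol at B3LYP-D3(BJ)/def2-SVP, 51.1 kcal/mol at B3LYP-D3(BJ)/6-31G(d), 54.3 kcal/mol at ωB97X-D/def2-SVP and 53.3 kcal/mol at ωB97M-V/def2-TZVP. Taken one at a time, in electronic energy in the gas phase, the change from B3LYP-D3(BJ)/def2-SVP to B3LYP-D3(BJ)/6-31G(d)//B3LYP-D3(BJ)/def2-SVP raises the barrier, counted from the reactant at its lowest located minimum, by 2.0 kcal/mol. Likewise, in electronic energy in the gas phase, the change from B3LYP-D3(BJ)/def2-SVP to ωB97X-D/def2-SVP//B3LYP-D3(BJ)/def2-SVP raises the barrier, counted from the reactant at its lowest located minimum, by 5.2 kcal/mol.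

Last, look at where the step leads. The path closes with an 8.5 kcal/mol reaction energy in electronic energy between the minima at the two ends of the path at ωB97M-V/def2-TZVP//B3LYP-D3(BJ)/def2-SVP in the gas phase. The same path also carries an 8.2 kcal/mol reaction energy in electronic energy between the minima at the two ends of the path at B3LYP-D3(BJ)/def2-SVP in the gas phase. Beyond the path stands a 15.1 kcal/mol reaction energy in electronic energy between the separate, relaxed molecules of the two sides at ωB97M-V/def2-TZVP//B3LYP-D3(BJ)/def2-SVP in the gas phase. On the overall energy, the blind forecast of 10.0 kcal/mol for the reaction energy in electronic energy between the separate, relaxed molecules of the two sides at ωB97M-V/def2-TZVP//B3LYP-D3(BJ)/def2-SVP in the gas phase came out 5.1 kcal/mol too low.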